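Which bonds have to be made and broken in `CCC(C)=[C:2]=[O:4].CC(C)[CH:3]=[C:9]=O>>CC/C(C)=[C:2]1\[O:4][C:9](=O)[C@@H:3]1C(C)C`? C3-C2 forms and C9-O4 forms. No bond breaks outright. C3-C9 drops to a single bond, and C2-O4 drops to a single bond.

Which molecules bring these atoms? The ketene `CCC(C)=[C:2]=[O:4]` brings C2 and O4: C2 is its central carbon, double-bonded to O4 on one side and, on the other, to a carbon bearing an ethyl and a methyl group. The ketene `CC(C)[CH:3]=[C:9]=O` brings C3 and C9: C9 is its central carbon, double-bonded to its own oxygen and to C3, and C3 carries a hydrogen and an isopropyl group.

How do the two new links cross between them? The link from C3 to C2 joins the outer carbon of the isopropyl ketene to the central carbon of its partner. The link from C9 to O4 joins the central carbon of the isopropyl ketene to the oxygen of its partner.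

What do the two new links close? The product `CC/C(C)=[C:2]1\[O:4][C:9](=O)[C@@H:3]1C(C)C` as drawn holds a four-membered ring. Its atoms run C2, O4, C9, C3 and back to C2. O4 is the ring oxygen, set between C2 and C9. C9 keeps its own oxygen as a double-bonded one outside the ring. C2 keeps its double bond to the carbon with the ethyl and methyl groups, also outside the ring. C3 keeps its hydrogen and its isopropyl group and is a stereocentre as drawn.

How high is the saddle point on the way to this ring?

Each number in a solvent rests on single points at the gas-phase geometries, in electronic energy at B3LYP-D3(BJ)/def2-SVP, and is set against the gas phase; the barrier is counted from the complex of the two partners; up to 0.5 kcal/mol counts as about the same. For this step the calculation finds a barrier of 26.2 kcal/mol in the gas phase.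

In the conductor-like model acetonitrile lowers the barrier by 2.5 kcal/mol and toluene lowers it by 1.4 kcal/mol. In SMD acetonitrile lowers the barrier by 2.8 kcal/mol and toluene lowers it by 1.4 kcal/mol. Which of the two continuum models is used, the conductor-like one or SMD, moves the barrier by no more than 0.5 kcal/mol for either solvent.

Charges are IAO charges. The labelled atoms are C2 and O4 of the ethyl-bearing ketene and C3 and C9 of the isopropyl ketene, and at them C3-C2 forms, C9-O4 forms, C3-C9 drops to a single bond and C2-O4 drops to a single bond. The labelled atoms bear about as much charge, whatever its sign, at the transition state as at the reactant end of the path. In every 100 steps computed alike whose labelled atoms bear about as much charge, signs aside, at the transition state, acetonitrile in the conductor-like model lowers the barrier in 51, raises it in 16 and leaves it about the same in 33: this step belongs to the 51 with the lower barrier; in SMD acetonitrile lowers this step's barrier.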